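A: The forecaster's first thought on seeing `[H]/N=[C:6](\[O:4]C)[C:5](=[CH2:1])N(C)C` and `[H]/N=C1\CC1(OC)N(C)C` was that the methoxy group would wander from one carbon to its neighbour while a small ring closes in the same motion.

B: Let me read the drawing for myself. O4 sits on C6, the carbon that carries the imine nitrogen. C5 bears the dimethylamino group and is joined to the methylene C1 by a double bond.

A: Right. C6-O4 breaks, C5-O4 forms, C6-C1 forms. The product is a ring of three carbons, and the imine stays outside that ring.

B: What did the forecaster make of the energy?

A: The forecaster reasoned that giving up a carbon-oxygen bond while building a three-membered ring would be costly. It thought that the amino group on C5 would help somewhat by pushing C1 toward C6. The barrier it expected from weighing these two against each other was a number that a thermal reaction could still be asked to pay.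

B: And the geometry?

A: The forecaster pictured the oxygen bridging C5 and C6. It reasoned that the product should lie above the reactant, so the saddle point should look like the product. The new bond from oxygen to C5 was therefore expected to be the shorter of the two oxygen contacts, and the old one to C6 was expected to be the longer. Its guess for the position of the transition state was late.

B: Then to the calculation. Where is the oxygen at the saddle point?

A: Start with the bond it is leaving. In the optimised structures one finds a C6-O4 distance of 1.36 Å at the reactant end of the path and then a C6-O4 distance of 1.69 Å at the transition state. On this length, the forecast of 2.00 Å for C6-O4 was 0.31 Å too long.

B: And the contact toward C5?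

A: The saddle point has a C5-O4 distance of 2.17 Å, against a C5-O4 distance of 1.40 Å at the product end of the path. The blind forecast of 1.80 Å for C5-O4 at the transition state was 0.37 Å too short.

B: What about the carbon-carbon closure?

A: The optimised geometry shows a C6-C1 distance of 1.58 Å, and the finished ring has a C6-C1 distance of 1.48 Å at the product end of the path.

B: Lengths are one measure. How far has each bond come electronically?

A: One convention before that: charges are IAO charges and bond orders are Wiberg bond orders in the IAO basis, at B3LYP-D3(BJ)/def2-SVP. By that measure C6-C1 stands at 85% of its change in bond order at the transition state, and C6-O4 stands at 53% of its change in bond order. For the third bond, C5-O4 stands at 18% of its change in bond order.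

B: Does the sequence along the path say the same thing?

A: Along the path C6-C1 changes before C6-O4, and along the path C6-O4 changes before C5-O4. Still, along the path the bonds change in one stage.

B: Which motion carries the molecule over the top?

A: The saddle point has a single imaginary frequency of 372i cm-1. Within that mode, of the stretching of the three forming and breaking bonds in the imaginary mode, C6-O4 makes up 78%.

B: Does the oxygen pick up charge while it hangs between the two carbons?

A: The analysis gives O4 with a charge of -0.33 e at the reactant end of the path and O4 with a charge of -0.49 e at the transition state.

B: Now the position of the saddle point as a whole.

A: Averaged over the bonds, the three forming and breaking bonds have made 52% of their change in bond order on average. As to where that places it, the blind forecast that the transition state would be late does not hold: this is a central transition state.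

B: That leaves the energies. From where are they counted?

A: To fix that, barriers are counted from the minimum at the reactant end of the path; unless something else is named they are given in electronic energy, in the gas phase, at ωB97M-V/def2-TZVP//B3LYP-D3(BJ)/def2-SVP. The step ends with a reaction energy in electronic energy between the minima at the two ends of the path at ωB97M-V/def2-TZVP//B3LYP-D3(BJ)/def2-SVP in the gas phase that comes to 29.4 kcal/mol.

B: And the height of the saddle point? Do the functionals differ on it?

A: The geometry level itself yields a barrier in electronic energy above the minimum at the reactant end of the path at B3LYP-D3(BJ)/def2-SVP in the gas phase that comes to 79.4 kcal/mol. A second functional on the same geometries yields a barrier in electronic energy above the minimum at the reactant end of the path at M06-2X/def2-TZVP//B3LYP-D3(BJ)/def2-SVP in the gas phase that comes to 81.2 kcal/mol. The reference functional returns a barrier in electronic energy above the minimum at the reactant end of the path at ωB97M-V/def2-TZVP//B3LYP-D3(BJ)/def2-SVP in the gas phase that comes to 79.8 kcal/mol.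

B: Set against the forecast?

A: For the barrier, the blind forecast of 36.0 kcal/mol for the barrier in electronic energy above the minimum at the reactant end of the path at ωB97M-V/def2-TZVP//B3LYP-D3(BJ)/def2-SVP in the gas phase was 43.8 kcal/mol too low.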